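Let us begin with what the forecaster had on the board and what it lacked. It had the structures, the bonds that change, the level, the medium and the question; it had no number from the calculation. We put up the same drawing: `C[CH:3]=[N+:9]=[N-:6].COC[CH:1]=[C:7](C)C>>COC[C@@H:1]1[C@H:3](C)[N:9]=[N:6][C:7]1(C)C`. As drawn, from left to right, this step is a 1,3-dipolar cycloaddition of a diazo compound to an alkene. Partner A is `C[CH:3]=[N+:9]=[N-:6]`, which bears C3, N6 and N9, and partner B is `COC[CH:1]=[C:7](C)C`, which bears C1 and C7.

Let us read the drawing slowly. In partner A, C3 carries a methyl group and a hydrogen, and the chain runs from C3 through N9 to N6, with a formal positive charge on N9 and a formal negative charge on N6. In partner B, C1 carries a hydrogen and the methoxymethyl arm, while C7 carries two methyl groups. The drawn product is a five-membered ring of C1, C3, N9, N6 and C7. Two bonds form, C3-C1 and N6-C7. On the drawing, C3-N9 drops to a single bond and C1-C7 drops to a single bond.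

Now the forecaster's reasoning, from those drawings alone. The forecaster reasoned that C3 would attack C1 because C3 was the nucleophilic end of the three-atom unit and C1 the less hindered alkene carbon. It thought that N6 would have to reach C7 and that the two methyl groups there would shield that carbon. It reasoned that N6-C7 should therefore stay long at the transition state, while C3-C1 should be the shorter contact. The forecaster expected an early transition state, with the ring still open and the forming bonds long. The forecaster argued that a trisubstituted alkene with no withdrawing group should react sluggishly with a dipole. It reasoned that bringing two molecules together would cost entropy and that the free-energy barrier should sit above the purely electronic one. The forecaster then guessed one figure for that barrier and one length for each forming bond.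

We turn to the calculation, and we take the geometry before any energy. The optimised saddle point has a single imaginary frequency of 450i cm-1. Take the carbon-carbon contact on the board: the calculation has C3-C1 at 2.30 Å at the transition state. The forecast of 2.20 Å for C3-C1 proved 0.10 Å too short, which counts as a hit. Beside it we write the nitrogen-carbon contact, with N6-C7 at 2.27 Å. The forecast of 2.60 Å for N6-C7 proved 0.33 Å too long. For scale we add the closed ring at the right of the board, with C3-C1 at 1.55 Å at the product end of the path and N6-C7 at 1.50 Å.

How far have the bonds come at that point? We need a measure, and bond orders supply one: the charges are IAO charges and the bond orders are of Wiberg's kind, in the IAO basis, at B3LYP-D3(BJ)/def2-SVP. The forming bonds show a C3-C1 bond order of 0.33 at the transition state and an N6-C7 bond order of 0.28. The bonds already present in the partners show a C3-N9 bond order of 1.29, a C1-C7 bond order of 1.53 and an N9-N6 bond order of 2.25. On a scale from reactant to product, C3-C1 has covered 34% of the way to its product bond order, and N6-C7 has covered 29% of the way to its product bond order. Across the pair, the two forming bonds have made 32% of their change in bond order on average. Comparing the two, at the transition state, C3-C1 and N6-C7 are about equally far along. Along the path the bonds change in one stage. As to the look of the transition state, the blind forecast that the transition state would be early holds: the transition state is early.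

Energies go on the board at the end. Unless something else is named, barriers are counted from the separated molecules and given in free energy (low modes after Grimme, 1 atm), in the gas phase, at ωB97M-V/def2-TZVP//B3LYP-D3(BJ)/def2-SVP. For the overall step the calculation has a -22.8 kcal/mol reaction energy at ωB97M-V/def2-TZVP//B3LYP-D3(BJ)/def2-SVP in the gas phase, in free energy (low modes after Grimme, 1 atm), between the separate, relaxed molecules of the two sides. Next comes the cost of reaching the saddle point, split by partner. The electronic distortion energy of partner A at B3LYP-D3(BJ)/def2-SVP in the gas phase, 18.6 kcal/mol, is larger than that of partner B, 10.0 kcal/mol. Those two distorted partners then meet, and we write down an electronic interaction energy of -17.7 kcal/mol between the two distorted partners at the transition state at B3LYP-D3(BJ)/def2-SVP in the gas phase. The 18.6 kcal/mol of electronic energy to distort partner A, the 10.0 kcal/mol of electronic energy to distort partner B and the electronic interaction energy of -17.7 kcal/mol between them add up to the barrier of 10.9 kcal/mol in electronic energy above the separated molecules at B3LYP-D3(BJ)/def2-SVP in the gas phase. The final entry on our board is a 30.2 kcal/mol barrier at ωB97M-V/def2-TZVP//B3LYP-D3(BJ)/def2-SVP in the gas phase, in free energy (low modes after Grimme, 1 atm), above the separated molecules. The blind forecast of 29.0 kcal/mol for the barrier in free energy (low modes after Grimme, 1 atm) above the separated molecules at ωB97M-V/def2-TZVP//B3LYP-D3(BJ)/def2-SVP in the gas phase proved 1.2 kcal/mol too low, which counts as a hit.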